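Bonds to make in `CC(=O)/[CH:4]=[N+:6](\C)[CH2-:8].CO[CH:7]=[CH2:2]>>CO[C@@H:7]1[C@H:4](C(C)=O)[N:6](C)[CH2:8][CH2:2]1`: C4-C7 and C8-C2, two new carbon-carbon bonds, each joining an end of one molecule to an end of the other. On the alkene side, C7-C2 drops to a single bond, and in the other partner so does C4-N6.

As drawn, from left to right, this step is a 1,3-dipolar cycloaddition of an azomethine ylide to an alkene.

Start with the ylide, `[CH2-:8]/[N+:6](C)=[CH:4]/C(C)=O`. Its three-atom unit runs C4, N6, C8. N6 carries the formal plus charge and a methyl group. C8 is a methylene end with the formal minus charge as drawn: two hydrogens and its link to N6. C4 is joined to N6 by the drawn double bond and carries one hydrogen and an acetyl group, whose carbonyl carbon sits directly on C4. So one end of the three-atom unit bears a group and the other end is bare.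

The alkene, `[CH2:2]=[CH:7]OC`, brings two carbons. C7 bears a methoxy group through its oxygen, plus one hydrogen. C2 is a terminal methylene with two hydrogens and nothing else on it.

Now pair the ends as drawn. The new bond C4-C7 links the two carbons that bear groups, the one with the acetyl group and the one with the methoxy group, and they end up as neighbours. The new bond C8-C2 links the two methylene ends. The drawing has both new bonds made in the same step.

The product, `CO[C@H:7]1[CH2:2][CH2:8][N:6](C)[C@H:4]1C(C)=O`, is a five-membered ring holding one nitrogen. Going round it: N6, C4, C7, C2, C8 and back to N6. N6 keeps its methyl group and is now a neutral ring nitrogen, and the formal charges of the ylide are gone from the drawing. C4 keeps its acetyl group and one hydrogen, C7 its methoxy group and one hydrogen, and both are stereocentres in the drawn product. C8 and C2 are now adjacent ring methylenes. Every atom of the two starting molecules stays in the product.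

The two bonds to watch along the path are C4-C7 and C8-C2. The transition state on this path is endo, with the acetyl carbonyl group s-cis to the C4-N6 double bond.

How far a bond has come means the share that it has made of its change in Wiberg bond order between the path's two ends; energies are electronic, at B3LYP-D3(BJ)/def2-SVP, in the gas phase, counted from the complex of the two partners. 9.2 kcal/mol up to the saddle point, -34.7 kcal/mol from end to end of the path. At the saddle point C4-C7 measures 2.60 Å (bond order 0.21) and C8-C2 measures 2.16 Å (bond order 0.40). On the mean the two forming bonds have come 32% of their way at the saddle point; the 258 steps of its class computed alike show a median of 27%, eight of ten between 20% and 30%: this step lies over the upper end of that span. Of these steps the half with a reaction energy of -43.0 kcal/mol or under has its saddle points at a median of 26%, the other half at 27%: within a point of each other: in this class the two halves do not part; this step is of the less downhill half. Its class beside two others computed alike, in the order of their median reaction energies; each gives that median and the median of how far the bonds have come at the saddle points: this step's own class, 258 steps: -43.0 kcal/mol, 27%; 209 steps of the kind a four-electron ring opening of a 2H-oxete: -27.6 kcal/mol, 48%; 45 steps of the kind a loss of dihydrogen from a cyclohexa-1,4-diene to an arene: -3.4 kcal/mol, 47%. Within 7 points of the median of this step's class: there lie eight of ten or more of its steps, and so much a next step of the class has to allow for. With the geometries unchanged, a better level, ωB97M-V/def2-TZVP, gives this step a reaction energy of -44.2 kcal/mol. At ωB97M-V/def2-TZVP the median reaction energy for this step's class would be about -52 kcal/mol in place of -43.0 kcal/mol.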